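Which bonds have to be made and broken in `C[N+:2]([CH-:9][C:1](C(F)F)=[CH2:6])=[CH2:7]>>C[N:2]1[CH:9]=[C:1](C(F)F)[CH2:6][CH2:7]1`?

As drawn, from left to right, this step is a 1,5-electrocyclisation of a C-vinyl azomethine ylide.

One bond has to be made, C7-C6, and it joins the two methylene ends of the open chain. As drawn, no bond breaks; the other changes concern where the double bonds stand. N2-C7 drops to a single bond, C1-C6 drops to a single bond, and C9-C1 rises to a double bond. Now look at each side in turn. The reactant `[CH2:6]=[C:1]([CH-:9][N+:2](=[CH2:7])C)C(F)F` is neutral overall, with a formal positive charge on N2 and a formal negative charge on C9. C6 and C7 each carry two hydrogens, and C9 carries one. A difluoromethyl group stands on C1, and a methyl group stands on N2. The product `CN1C=C(C(F)F)CC1` is a five-membered ring that holds one nitrogen and one carbon-carbon double bond, and it carries no formal charges.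

Both reaction energies are differences between the reactant and the product, each at its lowest located minimum, product side less reactant side; in this class one molecule becomes another; a single level serves throughout, B3LYP-D3(BJ)/def2-SVP in the gas phase, for geometries and harmonic frequencies too; free energies are for ideal gases at 298.15 K, each species at 1 atm. The electronic reaction energy of this step, -39.9 kcal/mol, becomes -36.9 kcal/mol in free energy: the correction amounts to +3.0 kcal/mol. The entropy term alone comes to +1.7 kcal/mol: as many molecules leave as entered, and what changes is mostly vibration; the remaining +1.3 kcal/mol of the correction comes from zero-point energy and thermal enthalpy. Taking every class together, over 14,077 computed steps in which one molecule becomes another, none larger than 26 non-hydrogen atoms, the middle one of the corrections is 0.0 kcal/mol; four in five stay between -1.7 kcal/mol and +2.8 kcal/mol; for a step whose class is not counted, that gives: the electronic reaction energy as it stands, margin 2.8 kcal/mol. Counting this class alone, 124 steps give a median correction of +2.7 kcal/mol, four in five between +2.1 kcal/mol and +3.2 kcal/mol; this step's own correction lies inside that range. For a further step of the class: add 2.7 kcal/mol to its electronic reaction energy to obtain the one in free energy; margin 0.6 kcal/mol (how far that range reaches from its median); what the margin covers is the correction's spread, not the error of a reaction energy. Worked on this step, the rule by the count of molecules keeps -39.9 kcal/mol; computed: -36.9 kcal/mol; 3.0 kcal/mol apart, outside the count's margin of 2.8 kcal/mol. With the class's median instead, -39.9 kcal/mol plus 2.7 kcal/mol makes -37.2 kcal/mol, 0.3 kcal/mol away from the computed -36.9 kcal/mol, inside the class's margin of 0.6 kcal/mol; the nearer estimate is the class's.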